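I start with what is drawn. The first reaction is `Cl[C:5]1=[CH:3]C[CH:2]=[CH:7]1.FC(F)[CH:1]=[O:8]>>FC(F)[C@H:1]1[C@H:3]2C[C@H:2]([CH:7]=[C:5]2Cl)[O:8]1`. The second uses the same ring with another aldehyde, `CCC[CH:1]=[O:8]`. The ring `Cl[C:5]1=[CH:3]C[CH:2]=[CH:7]1` carries chlorine on C5. C5 is an inner carbon of the diene, and C3 and C2 are its two ends. So chlorine sits next to C3 in both reactions. C1 is the aldehyde carbon and O8 is its oxygen. Two bonds form: C3-C1 and C2-O8. C1-O8 drops to a single bond. C3-C5 and C7-C2 drop to single bonds too, and C5-C7 rises to a double bond.

The one change sits on C1: difluoromethyl in one member, propyl in the other. C1 is an atom that gains a bond. The varied group therefore stands directly on a reacting atom. The other new bond, C2-O8, starts from the oxygen on that same carbon. Nothing else differs in the drawings.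

So what is open? How high is each barrier? Does the change on C1 reach C3-C1, the bond on that very carbon? Does it reach C2-O8, one atom along? Where does each step end?

I begin with the barriers, and I fix the convention now. Unless the sentence names something else, read every energy as electronic energy at ωB97M-V/def2-TZVP on geometries from B3LYP-D3(BJ)/def2-SVP in the gas phase and every barrier as measured from the separated molecules. The members are compared by their exo transition states, and the endo ones are left out. In the calculation, going from the difluoromethyl member to the propyl member raises the barrier in electronic energy above the separated molecules at ωB97M-V/def2-TZVP//B3LYP-D3(BJ)/def2-SVP in the gas phase by 8.2 kcal/mol, from 13.4 kcal/mol to 21.6 kcal/mol.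

That is the effect to trace. I go to each transition state and read the bonds one at a time. The bond orders are of Wiberg's kind, in the IAO basis, at B3LYP-D3(BJ)/def2-SVP. I begin at C1, with the new bond on the carbon that carries the group. The optimised structures have 1.91 Å for C3-C1 and 2.23 Å for C2-O8 at the transition state of the difluoromethyl member and 1.94 Å for C3-C1 and 2.13 Å for C2-O8 at the transition state of the propyl member. For this bond the answer is short: the two members are about the same in the C3-C1 distance and the share of its change in bond order that C3-C1 has made, all at the transition state.

Now the oxygen end. Here, C2-O8 at the transition state of the difluoromethyl member, 2.23 Å, is longer than that bond at the transition state of the propyl member, 2.13 Å. In bond order, the share of its change in bond order that C2-O8 has made at the transition state of the difluoromethyl member, 28%, is smaller than that at the transition state of the propyl member, 34%.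

Within each member, which new bond has come further? At the transition state of the difluoromethyl member, C3-C1 is further along than C2-O8. C3-C1 is further along than C2-O8 at the transition state of the propyl member. Where on the path do these saddle points stand? The transition state is central in both members.

Next, the other end of the step. Computed for the products, the reaction energy in electronic energy between the separate, relaxed molecules of the two sides at ωB97M-V/def2-TZVP//B3LYP-D3(BJ)/def2-SVP in the gas phase for the propyl member, -11.6 kcal/mol, is higher than that for the difluoromethyl member, -18.7 kcal/mol. I set down one more pair of barriers from the calculation: the barrier in electronic energy above the separated molecules at B3LYP-D3(BJ)/def2-SVP in the gas phase for the difluoromethyl member, 7.7 kcal/mol, is lower than that for the propyl member, 17.5 kcal/mol.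

How does the C2-O8 distance at the transition state go with the barrier in this pair?

In this pair the lower barrier in electronic energy above the separated molecules at ωB97M-V/def2-TZVP//B3LYP-D3(BJ)/def2-SVP in the gas phase goes with the longer C2-O8 distance at the transition state.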